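In `C[C:2](C)([CH3:1])[N+:3](C)(C)[O-:6]>>C[C:2](C)=[CH2:1].C[N:3](C)[OH:6]`, you have to make H1-O6 and break H1-C1 and C2-N3. As drawn, from left to right, this step is a Cope elimination. What are you looking at on the left? One neutral molecule, `C[C:2](C)([CH3:1])[N+:3](C)(C)[O-:6]`, an amine oxide, with a formal plus on N3 and a formal minus on O6. N3 carries four groups: two methyl groups, O6 and C2. And C2? It is a quaternary carbon, bonded to N3 and to three methyl carbons, and it bears no hydrogen of its own. The three methyl groups on C2 are alike as drawn; the labels pick out one of them as C1, and one of its three hydrogens is called H1 here. Now trace the chain of reacting atoms for yourself: H1 to C1, C1 to C2, C2 to N3, N3 to O6. Four bonds lie along it, and its two ends, H1 and O6, are the pair that the new bond joins. Which atom takes the hydrogen, then? O6, the atom with the formal minus. What about the nitrogen-oxygen bond? It stays in place, and so do the bonds from N3 to its two methyl groups. One molecule gives two. C1-C2 rises to a double bond; C1 now bears two hydrogens and C2 its two remaining methyl groups, which gives you isobutene, `[CH2:1]=[C:2](C)C`. N3 now bears its two methyl groups and O6, O6 bears the former H1, and both formal charges are gone, which gives you dimethylhydroxylamine, `CN(C)O`. Geometries from B3LYP-D3(BJ)/def2-SVP; on them electronic energies in the gas phase, barriers from the reactant at its lowest located minimum. This step's barrier is 16.8 kcal/mol at B3LYP-D3(BJ)/def2-SVP and 27.1 kcal/mol at ωB97M-V/def2-TZVP: it moves by +10.3 kcal/mol. In its class, 58 steps computed alike, the same change comes to +9.1 kcal/mol in the median and to between +4.8 kcal/mol and +12.4 kcal/mol in eight of ten: this step lies inside that span. In eight of ten or more of these steps the class's median, added to the barrier at B3LYP-D3(BJ)/def2-SVP, gave the barrier at ωB97M-V/def2-TZVP to within 4.3 kcal/mol: on a next step of the class computed alike allow for that much. For this step the sum is 25.9 kcal/mol and the barrier at ωB97M-V/def2-TZVP 27.1 kcal/mol: 1.2 kcal/mol apart, within the allowance; taken as it is, the barrier at B3LYP-D3(BJ)/def2-SVP misses that at ωB97M-V/def2-TZVP by 10.3 kcal/mol; this step is itself among the 58 steps counted.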